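`C[C:4]1=[CH:10][C@H:11]2[C:3](=O)[O:5][C@@H:7]1[CH:9]=[C:1]2C(F)(F)F>>C[c:4]1[cH:10][cH:11][c:1](C(F)(F)F)[cH:9][cH:7]1.O=[C:3]=[O:5]`

`C[C:4]1=[CH:10][C@H:11]2[C:3](=O)[O:5][C@@H:7]1[CH:9]=[C:1]2C1CC1>>C[c:4]1[cH:10][cH:11][c:1](C2CC2)[cH:9][cH:7]1.O=[C:3]=[O:5]`

The two reactions drawn here belong to one class: read from left to right, each is a retro-Diels-Alder loss of carbon dioxide from the bicyclic adduct of a 2-pyrone and an alkyne.

The single change between the two structures is the group on C1: a carbon bearing three fluorines in the trifluoromethyl member, and a three-membered carbon ring joined through one of its carbons in the cyclopropyl member. The rest of the starting molecule is the same in both. Two bridgehead carbons, C11 and C7, are joined by three bridges. One bridge holds the double bond between C10 and C4, with a methyl group on C4. The second holds the double bond between C1 and C9. The third is an ester link, made up of the carbonyl carbon C3 and the ring oxygen O5, with C3 bonded to C11 and O5 bonded to C7.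

In both reactions two bonds break, C11-C3 and C7-O5, and no new bond forms between atoms that were apart. The O5-C3 bond rises to a double bond. C3 and its two oxygens come away as carbon dioxide. The six carbons C1, C9, C7, C4, C10 and C11 stay behind as a benzene ring, with C1 and C4 opposite each other. The varied group stands next to a reacting atom: C1 is bonded directly to C11, an end of the breaking bond C11-C3, and no drawn bond to C1 breaks. C1 is two bonds from C7, through C9.

The barriers are given in electronic energy, in the gas phase; no lower barrier is named where the two lie within 1.0 kcal/mol; no structure is optimised anew for either level: the geometries are those of B3LYP-D3(BJ)/def2-SVP; for either member a barrier is the height above the reactant at its lowest located minimum.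

At B3LYP-D3(BJ)/def2-SVP the barrier is 16.1 kcal/mol for the trifluoromethyl member and 13.3 kcal/mol for the cyclopropyl member: the two lie 2.8 kcal/mol apart, and the cyclopropyl member has the lower barrier.

At ωB97M-V/def2-TZVP, the trifluoromethyl member has a barrier of 21.2 kcal/mol and the cyclopropyl member one of 18.3 kcal/mol, a gap of 2.9 kcal/mol with the cyclopropyl member as the lower.

Between B3LYP-D3(BJ)/def2-SVP and ωB97M-V/def2-TZVP the two barriers move by +5.1 kcal/mol (the trifluoromethyl member) and +5.0 kcal/mol (the cyclopropyl member); taken as the cyclopropyl member's barrier less the trifluoromethyl member's, the gap is -2.8 kcal/mol at B3LYP-D3(BJ)/def2-SVP and -2.9 kcal/mol at ωB97M-V/def2-TZVP, a move of 0.1 kcal/mol.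

For the 329 pairs counted in this class, which 247 reactions make up, a barrier's move has a median size of 4.9 kcal/mol, a gap's move one of 0.2 kcal/mol, and eight of ten gaps move by no more than 0.4 kcal/mol; the order that is called at B3LYP-D3(BJ)/def2-SVP, in 129 pairs, stands at ωB97M-V/def2-TZVP in 118, is turned round in none and is too close to call in 11; this pair is one of those counted.

As for a further pair of this class, carry the gap over from B3LYP-D3(BJ)/def2-SVP to ωB97M-V/def2-TZVP unchanged and allow 0.4 kcal/mol, which covers eight cases of ten; the barriers themselves move at least twice as far: 4.9 kcal/mol in the median against 0.2 kcal/mol; these numbers leave aside how near either level comes to the truth.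

Worked on this pair: a move of 0.1 kcal/mol, within the allowance of 0.4 kcal/mol; and the order stands: the lower barrier is the cyclopropyl member's at B3LYP-D3(BJ)/def2-SVP and at ωB97M-V/def2-TZVP.

How often such an estimate holds was counted on some computed cases of the class; for further cases it may hold less often.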